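`CC[n:5]1[n:8][cH:1][n:2][n:7]1>>CC[N-:5][N+:8]#[CH:1].[N:2]#[N:7]`

`COc1ccc(-[n:5]2[n:8][cH:1][n:2][n:7]2)cc1>>COc1ccc([N-:5][N+:8]#[CH:1])cc1.[N:2]#[N:7]`

Read from left to right, both reactions drawn here are of one class: each is a loss of dinitrogen from a 2-substituted tetrazole to a nitrile imine.

The ethyl member and the 4-methoxyphenyl member share one reacting core. Each reactant is a tetrazole, a five-membered ring of four nitrogen atoms and one carbon atom. Around the ring the atoms run N5, N8, C1, N2, N7, and N7 is bonded back to N5. C1 carries a hydrogen atom, and N5 carries the substituent. In both reactions two ring bonds break, C1-N2 and N5-N7, and no bond forms. The ring splits at these two places into two fragments. N2 and N7 leave as dinitrogen, joined by a triple bond. The other fragment, the nitrile imine, keeps the chain C1, N8, N5: C1-N8 is drawn as a triple bond, with a positive formal charge on N8 and a negative formal charge on N5. The one group that is changed is the substituent on N5, which is one end of the breaking N5-N7 bond. In the ethyl member it is an ethyl group, attached through its methylene carbon. In the 4-methoxyphenyl member it is a benzene ring attached directly to N5, with a methoxy group on the ring carbon opposite the point of attachment.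

All barriers here come from one level, B3LYP-D3(BJ)/def2-SVP, in the gas phase; a barrier means, for both members, the height above the reactant at its lowest located minimum; one set of geometries, from B3LYP-D3(BJ)/def2-SVP, serves both kinds of energy, and the harmonic frequencies come from there too; which barrier is the lower is said only for gaps over 1.0 kcal/mol; a free energy here means 298.15 K and an ideal gas at 1 atm for every molecule.

The ethyl member's barrier stands at 46.1 kcal/mol and the 4-methoxyphenyl member's at 41.2 kcal/mol in electronic energy; the gap is 4.9 kcal/mol, and the lower barrier is the 4-methoxyphenyl member's.

The ethyl member comes to a barrier of 40.9 kcal/mol in free energy, the 4-methoxyphenyl member to one of 36.2 kcal/mol: the 4-methoxyphenyl member has the lower barrier, by 4.7 kcal/mol.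

Between electronic energy and free energy the two barriers move by -5.2 kcal/mol (the ethyl member) and -5.0 kcal/mol (the 4-methoxyphenyl member); the gap, the 4-methoxyphenyl member's barrier less the ethyl member's, goes from -4.9 kcal/mol to -4.7 kcal/mol: a move of 0.2 kcal/mol.

With 46 pairs of 46 reactions of this class counted, 4.7 kcal/mol is the median size of a barrier's move and 0.2 kcal/mol that of a gap's; eight of ten gaps move by 0.6 kcal/mol or less; the order that is called in electronic energy, in 30 pairs, stands in free energy in 25, is turned round in none and is too close to call in 5; this pair is among those counted.

For a further pair of this class, the gap in electronic energy carries over to free energy as it is, within 0.6 kcal/mol in eight cases of ten; a single barrier is another matter: its median move, 4.7 kcal/mol, is at least twice the gap's, 0.2 kcal/mol; none of these numbers says how accurate the harmonic treatment is.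

This pair's gap moves by 0.2 kcal/mol, within the allowance of 0.6 kcal/mol; the pair's order holds: the 4-methoxyphenyl member has the lower barrier in electronic energy and in free energy.

How often such an estimate holds was counted on some computed cases of the class; for further cases it may hold less often.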